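The question is by what path the ketene `CC(=C=O)C(C)C` and the aldehyde `CCCC=O` combine to give `CCC[C@H]1OC(=O)[C@]1(C)C(C)C`, and how high the barrier on that path is.

The labelled reaction is `CC(C)[C:6](C)=[C:3]=O.CCC[CH:9]=[O:4]>>CCC[C@@H:9]1[C@@:6](C)(C(C)C)[C:3](=O)[O:4]1`. In the ketene, C6 carries a methyl group and an isopropyl group and is doubly bonded to C3. C3 has only one other neighbour, an oxygen, which it also holds by a double bond. In the aldehyde, C9 carries a propyl group and one hydrogen and is doubly bonded to O4.

In the product, C6 is bonded to four carbons: the methyl carbon, the isopropyl carbon, C3 and C9. C9 is bonded to the propyl group, its hydrogen, C6 and O4. C3 is bonded to C6 and O4, and it keeps the double bond to its other oxygen, which stays outside the ring as a carbonyl group. The product ring has four members, three carbons and one oxygen. The product as drawn has two stereocentres, C6 and C9.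

Two bonds form. C6-C9 is a new bond, and C3-O4 is a new bond. C6-C3 drops to a single bond, and C9-O4 drops to a single bond.

Several points are open. Where on the path does the transition state lie? How high is the barrier? Does the path run in one stage, or does it pass through an intermediate? At what point does each new bond reach the middle of its change?

The answers come from walking the path from the reactant end to the product end. By bond order is meant the Wiberg bond order in the IAO basis, by charge the IAO charge. What follows is electronic energy at B3LYP-D3(BJ)/def2-SVP in the gas phase wherever nothing else is named, with each barrier counted from the complex of the two partners.

Take the reactant end of the stretch and look at the two contacts between the partners, C6 to C9 and C3 to O4. 1% into the stretch of the path in which the bonds change, the electronic energy at B3LYP-D3(BJ)/def2-SVP in the gas phase stands at 14.6 kcal/mol above the complex of the two partners; C6-C9 is 2.64 Å long (bond order 0.05), C3-O4 is 2.33 Å long (0.06).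

The next place to locate on the way to the product end is the saddle point. The transition state lies at 30% of the stretch of the path in which the bonds change, and judged by how far the bond changes have come, the transition state is early. The height of this point is the barrier of the step. The calculation finds a barrier in electronic energy above the complex of the two partners at B3LYP-D3(BJ)/def2-SVP in the gas phase that comes to 26.3 kcal/mol. Beside it stands a barrier in electronic energy above the complex of the two partners at ωB97M-V/def2-TZVP//B3LYP-D3(BJ)/def2-SVP in the gas phase that comes to 28.7 kcal/mol.

Now the question of an intermediate can be settled for the whole step. On the route from the partners to the ring, the path runs in one stage.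

Each of the two new bonds also has its own midpoint on the path. C6-C9 reaches half of its change at 41% of the stretch of the path in which the bonds change. In the same stretch, C3-O4 reaches half of its change at 36% of that stretch.

Then look at the product end of the stretch, at the same two contacts, now inside the ring of four atoms. 98% into the stretch of the path in which the bonds change, the electronic energy at B3LYP-D3(BJ)/def2-SVP in the gas phase stands at 11.5 kcal/mol below the complex of the two partners; C6-C9 is 1.61 Å long (bond order 0.92), C3-O4 is 1.38 Å long (1.00).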